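What happens in `COC(=O)c1ccc(S[C:8]([O:5][CH2:2][CH:1]=[CH2:7])=[S:9])cc1>>COC(=O)c1ccc(S[C:8](=[O:5])[S:9][CH2:7][CH:1]=[CH2:2])cc1`, and how much does its barrier depend on the calculation?

S9-C7 has to be made and O5-C2 has to be broken. As drawn, from left to right, this step is a concerted [3,3] rearrangement of an O-allylic thiono compound to the S-allylic thiolo compound. The reactant, `[CH2:7]=[CH:1][CH2:2][O:5][C:8](=[S:9])Sc1ccc(C(=O)OC)cc1`, is built around C8, a carbon with three neighbours: S9 as a thiocarbonyl sulfur through a double bond, O5 through a single bond, and a second sulfur atom that links C8 to a benzene ring. That ring carries a methyl ester group para to this sulfur. O5 bears the allyl group: C2 is its methylene carbon next to O5, C1 its central carbon with one hydrogen, and C7 its terminal methylene carbon, joined to C1 by the double bond. Read from one end, S9, C8, O5, C2, C1 and C7 make a chain of six atoms, and the new bond joins the two ends of that chain, S9 and C7. In the same step C8-O5 rises to a double bond, S9-C8 drops to a single bond, C2-C1 rises to a double bond and C1-C7 drops to a single bond. In the product, `[CH2:2]=[CH:1][CH2:7][S:9][C:8](=[O:5])Sc1ccc(C(=O)OC)cc1`, C8 bears the carbonyl oxygen O5 and two sulfur atoms, S9 bears the allyl group through C7, and C2 is the terminal methylene carbon of the new double bond.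

The geometries come from B3LYP-D3(BJ)/def2-SVP; the barriers, electronic energies in the gas phase, count from the reactant at its lowest located minimum. The path computed for this step runs through the boat saddle point. From B3LYP-D3(BJ)/def2-SVP to B3LYP-D3(BJ)/def2-TZVP this step's barrier goes from 25.7 kcal/mol to 24.0 kcal/mol: by -1.7 kcal/mol. Over 201 steps of the class, computed alike, that change has a median of -1.4 kcal/mol; its middle eight tenths run from -2.1 kcal/mol to -0.8 kcal/mol: this step lies inside that span. For a next step computed alike expect the barrier at B3LYP-D3(BJ)/def2-TZVP within 0.7 kcal/mol of its barrier at B3LYP-D3(BJ)/def2-SVP plus the class's median: of the steps counted, eight of ten or more bear that out. With nothing added this step's barrier at B3LYP-D3(BJ)/def2-SVP lies 1.7 kcal/mol from the one at B3LYP-D3(BJ)/def2-TZVP; the class's median brings it to 24.3 kcal/mol, which is 0.3 kcal/mol off: within the allowance. This step is one of the 201 steps counted.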